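In `COC(=O)C[S@:4](=O)[O:6][CH2:2][C:3]#[CH:9]>>COC(=O)C[S@@:4](=O)([CH:9]=[C:3]=[CH2:2])=[O:6]`, C9-S4 has to be made and C2-O6 has to be broken. As drawn, from left to right, this step is a [2,3] rearrangement of a propargyl sulfinate to an allenyl sulfone. On the reactant side, S4 carries three substituents: a doubly bonded oxygen, O6, and a methylene carbon that links it to the methyl ester group. O6 is singly bonded to C2, a methylene carbon, and C2 is singly bonded to C3. C3 is joined by a triple bond to C9, a terminal carbon with one hydrogen. On the product side, S4 carries four substituents: two doubly bonded oxygens, one of them O6, the methylene carbon with its methyl ester group, and C9. O6 has S4 as its sole bonded partner here, whereas the reactant gives it two partners. C9 bears one hydrogen and is doubly bonded to C3, which is doubly bonded to C2, so the three carbons form an allene chain with C2 as its terminal methylene. A reaction energy is the difference between the reactant and the product, each at its lowest located minimum; one set of geometries, optimised at B3LYP-D3(BJ)/def2-SVP, serves both levels; all energies are electronic energies in the gas phase. For this step the calculation gives a reaction energy of -0.2 kcal/mol at B3LYP-D3(BJ)/def2-SVP and of -15.3 kcal/mol at B3LYP-D3(BJ)/def2-TZVP, a shift of -15.1 kcal/mol. Among the 78 steps counted for this class, shifts run from -15.3 kcal/mol to -13.1 kcal/mol in eight cases of ten, with a median of -14.3 kcal/mol; this step is among those counted and lies inside that span. On a further step of the class, take 14.3 kcal/mol off its reaction energy at B3LYP-D3(BJ)/def2-SVP to estimate the one at B3LYP-D3(BJ)/def2-TZVP; 1.2 kcal/mol is the margin, that span's farthest reach from its median; that margin is on the change of level alone. Worked on this step, -0.2 kcal/mol less 14.3 kcal/mol makes -14.5 kcal/mol; the value computed at B3LYP-D3(BJ)/def2-TZVP is -15.3 kcal/mol, a gap of 0.8 kcal/mol, inside the margin.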